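`C[CH:6]=[N+:4]=[N-:9].C[C:1](C1CC1)=[CH2:8]`

A methyl group and one hydrogen sit on C6 of the diazo partner, N4 stands next to it and N9 ends the chain, while the alkene carries a methyl group and a cyclopropyl group on C1 and leaves C8 a bare methylene end: `C[CH:6]=[N+:4]=[N-:9].C[C:1](C1CC1)=[CH2:8]>>C[C@H:6]1[N:4]=[N:9][C@:1](C)(C2CC2)[CH2:8]1`. The step drawn here, read from left to right, is a 1,3-dipolar cycloaddition of a diazo compound to an alkene. The new bonds are C6-C8 and N9-C1, and C6-N4 and C8-C1 each drop to a single bond. A ring of five atoms closes through C6, N4, N9, C1 and C8.

The forecaster reasoned that the alkene had no electron-withdrawing group to lower its acceptor orbital. It expected the main interaction to run from the occupied orbital of the diazo partner into a relatively high-lying unoccupied orbital of the alkene. The forecaster thought the methyl group on C6 would help slightly by raising that occupied level. It judged that the forming bond at a carbon turning quaternary would add a little to the barrier. The forecaster reasoned that two new single bonds would replace the carbon-carbon pi bond and one pi component of the diazo unit. It expected a product with a stable nitrogen-nitrogen double bond to lie below the reactants. The new quaternary centre at C1 should trim that gain slightly.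

To put numbers on the step, here the level is ωB97M-V/def2-TZVP//B3LYP-D3(BJ)/def2-SVP in the gas phase, energies are told in electronic energy and a barrier is measured from the separated molecules, save where something else is named. The saddle point presents a barrier that comes to 15.0 kcal/mol in electronic energy above the separated molecules at ωB97M-V/def2-TZVP//B3LYP-D3(BJ)/def2-SVP in the gas phase. The blind forecast of 22.0 kcal/mol for the barrier in electronic energy above the separated molecules at ωB97M-V/def2-TZVP//B3LYP-D3(BJ)/def2-SVP in the gas phase proved 7.0 kcal/mol too high.

A second zero lies at the complex that the two partners form, and the same saddle point then shows a barrier that comes to 19.0 kcal/mol in electronic energy above the complex of the two partners at ωB97M-V/def2-TZVP//B3LYP-D3(BJ)/def2-SVP in the gas phase. The gap between these two zeros can be read at the geometry's own level as well. Counted from the complex of the two partners the barrier in electronic energy at B3LYP-D3(BJ)/def2-SVP in the gas phase is 5.4 kcal/mol higher than counted from the separated molecules. One caution: in a basis of this size each partner borrows the other's basis functions once the two are close, which lowers the complex and the transition state by a few kcal/mol against the separated molecules (basis-set superposition).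

The next variable is the method. On the geometries optimised at B3LYP-D3(BJ)/def2-SVP, the saddle point's and those of the minima on both sides, the barrier in electronic energy above the separated molecules in the gas phase comes to 11.3 kcal/mol at B3LYP-D3(BJ)/def2-SVP, 14.5 kcal/mol at ωB97X-D/def2-SVP, 17.1 kcal/mol at ωB97X-D/def2-TZVP and 15.0 kcal/mol at ωB97M-V/def2-TZVP. Set against the geometry's own level, going from B3LYP-D3(BJ)/def2-SVP to ωB97X-D/def2-SVP//B3LYP-D3(BJ)/def2-SVP, in electronic energy in the gas phase, raises the barrier, counted from the separated molecules, by 3.2 kcal/mol. In a further comparison, going from B3LYP-D3(BJ)/def2-SVP to ωB97X-D/def2-TZVP//B3LYP-D3(BJ)/def2-SVP, in electronic energy in the gas phase, raises the barrier, counted from the separated molecules, by 5.8 kcal/mol.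

Continuum models of a surrounding medium come last. In the first solvent, going from the gas phase to a conductor-like polarizable continuum model of acetonitrile at B3LYP-D3(BJ)/def2-SVP, in electronic energy, moves the barrier, counted from the separated molecules, by 0.8 kcal/mol: the two values count as about the same. Under the other model of that solvent, going from the gas phase to the SMD (solvation model based on density) continuum model of acetonitrile at B3LYP-D3(BJ)/def2-SVP, in electronic energy, moves the barrier, counted from the separated molecules, by 0.1 kcal/mol: the two values count as about the same. In the second solvent, going from the gas phase to a conductor-like polarizable continuum model of toluene at B3LYP-D3(BJ)/def2-SVP, in electronic energy, moves the barrier, counted from the separated molecules, by 0.5 kcal/mol: the two values count as about the same. Under its other model, going from the gas phase to the SMD (solvation model based on density) continuum model of toluene at B3LYP-D3(BJ)/def2-SVP, in electronic energy, moves the barrier, counted from the separated molecules, by 0.1 kcal/mol: the two values count as about the same.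

As to where the step leads, the blind forecast of -35.0 kcal/mol for the reaction energy in electronic energy between the separate, relaxed molecules of the two sides at ωB97M-V/def2-TZVP//B3LYP-D3(BJ)/def2-SVP in the gas phase proved 7.9 kcal/mol too high. The step has a -42.9 kcal/mol reaction energy in electronic energy between the separate, relaxed molecules of the two sides at ωB97M-V/def2-TZVP//B3LYP-D3(BJ)/def2-SVP in the gas phase. The path shows a -30.2 kcal/mol reaction energy in electronic energy between the minima at the two ends of the path at B3LYP-D3(BJ)/def2-SVP in the gas phase. Its ends also give a -38.4 kcal/mol reaction energy in electronic energy between the minima at the two ends of the path at ωB97M-V/def2-TZVP//B3LYP-D3(BJ)/def2-SVP in the gas phase.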